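`CC/[CH:1]=[N+:5](/C)[O-:6].N#CC[C:9]#[CH:2]>>CC[C@@H:1]1[N:5](C)[O:6][C:9](CC#N)=[CH:2]1`

`C=C/[CH:1]=[N+:5](/C)[O-:6].N#CC[C:9]#[CH:2]>>C=C[C@H:1]1[N:5](C)[O:6][C:9](CC#N)=[CH:2]1`

As drawn, from left to right, either reaction is a 1,3-dipolar cycloaddition of a nitrone to an alkyne.

The ethyl member and the vinyl member differ at one place: the group on C1 of the nitrone is an ethyl group in the ethyl member and a vinyl group in the vinyl member. Everything else in the two drawings is the same, apart from the configuration drawn at C1 of the product, which is arbitrary, as each reaction gives both enantiomers. C1 is the carbon of the nitrone's carbon-nitrogen double bond, C1-N5. N5 carries a methyl group and a formal positive charge, and it is bonded to O6, which carries a formal negative charge. The partner in both members is one alkyne, with a hydrogen on its end carbon C2 and a cyanomethyl group on C9. Two bonds form in each reaction: C1-C2 joins the nitrone carbon to the end carbon of the alkyne, and O6-C9 joins the nitrone oxygen to the inner alkyne carbon. No bond is drawn as breaking. C1-N5 drops to a single bond, and the triple bond C2-C9 ends as a double bond. The changed group sits directly on a reacting atom, C1, which gains a bond. Each product is a neutral five-membered ring of C1, N5, O6, C9 and C2, with the ethyl or vinyl group on C1, now a stereocentre, and the cyanomethyl group on C9. The double bond of the vinyl group stands unchanged in its product.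

At 1.0 kcal/mol or less a gap counts as too close to call; no structure is optimised anew for either level: the geometries are those of B3LYP-D3(BJ)/def2-SVP; either member's barrier starts from the separated molecules; the numbers compared are electronic energies in the gas phase.

At B3LYP-D3(BJ)/def2-SVP one finds a barrier of 5.9 kcal/mol for the ethyl member and of 7.8 kcal/mol for the vinyl member; the ethyl member's is the lower by 1.9 kcal/mol.

The ethyl member comes to a barrier of 10.5 kcal/mol at ωB97M-V/def2-TZVP, the vinyl member to one of 11.3 kcal/mol; at 0.8 kcal/mol apart the two are too close to call.

The barriers move by +4.6 kcal/mol for the ethyl member and by +3.5 kcal/mol for the vinyl member between B3LYP-D3(BJ)/def2-SVP and ωB97M-V/def2-TZVP; with its sign, as the vinyl member's barrier less the ethyl member's, the gap reads +1.9 kcal/mol and then +0.8 kcal/mol: a move of 1.1 kcal/mol.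

With 258 pairs of 264 reactions of this class counted, the median size of a barrier's move is 4.9 kcal/mol, that of a gap's move 0.5 kcal/mol; 1.0 kcal/mol or less is the move of eight gaps in ten; where the gap is called at B3LYP-D3(BJ)/def2-SVP, in 180 pairs, the order holds at ωB97M-V/def2-TZVP in 148, turns in 1 and is too close to call in 31; the count takes in this pair too.

With a further pair of the class in view, the gap at B3LYP-D3(BJ)/def2-SVP stands for the gap at ωB97M-V/def2-TZVP, give or take 1.0 kcal/mol in eight cases of ten; the barriers themselves move at least twice as far: 4.9 kcal/mol in the median against 0.5 kcal/mol; these numbers are on the change of level alone, not on how true either level is.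

For this pair the gap's move is 1.1 kcal/mol: beyond the 1.0 kcal/mol that covers eight cases of ten; and the order that is called at B3LYP-D3(BJ)/def2-SVP cannot be called at ωB97M-V/def2-TZVP.

How often such an estimate holds was counted on some computed cases of the class; for further cases it may hold less often.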